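The reaction `c1ccc([C:4]2=[N:6][C@H:1](c3ccncc3)[CH2:2]2)cc1>>c1ccc([C:4](/[N:6]=[CH:1]\c2ccncc2)=[CH2:2])cc1` carries a phenyl ring on C4 and a pyridyl ring on C1, the latter bound through the carbon para to its nitrogen. In the reactant both of these carbons belong to one four-membered ring, made up of C4, N6, C1 and C2. C4 is the doubly bonded carbon of that ring, and its partner in the double bond is N6, which bears no hydrogen. C1 stands on the other side of N6, holds one hydrogen and is the stereocentre of the molecule. C2 is a methylene group, the link that closes the ring from C1 back to C4. The product holds the same atoms with no such ring between them: its hydrogens stand where they stood, two on C2 and one on C1, and the phenyl and pyridyl rings keep their carbons. The step is an isomerisation, and nothing enters or leaves. Reading the two sides against each other gives the bond changes. C2-C1 breaks, the one bond of the four-membered ring that has no counterpart in the product. C2-C4 rises to a double bond, and C2 becomes a methylene end. N6-C1 rises to a double bond. C4-N6 drops to a single bond. The open chain thus runs from the methylene end through C4 and N6 to C1, with two double bonds joined by the single bond between carbon and nitrogen. C1 is no longer a stereocentre, and the product is drawn with C4 and the pyridyl ring cis across the N6-C1 double bond. Neither the phenyl ring nor the pyridyl ring takes part in these changes. How high is the barrier to this ring opening?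

Energies are electronic, at B3LYP-D3(BJ)/def2-SVP; the barrier is counted from the minimum at the reactant end of the path; each number in a solvent rests on single points at the gas-phase geometries and is set against the gas phase; 0.5 kcal/mol or less counts as about the same. The calculation gives the ring opening a barrier of 34.9 kcal/mol in the gas phase. Acetonitrile raises the barrier by 0.1 kcal/mol in the conductor-like model and raises it by 1.1 kcal/mol in SMD: the first counts as about the same as in the gas phase. Toluene leaves the barrier unchanged to the tenth of a kcal/mol in the conductor-like model and raises it by 1.2 kcal/mol in SMD: the first counts as about the same as in the gas phase. Between the two solvents in the conductor-like model the barrier differs by 0.1 kcal/mol, which counts as about the same. The charges are IAO charges. The labelled atoms are the ring atoms of the reactant as drawn, C1 with the pyridyl ring, C2 the methylene carbon, C4 with the phenyl ring and N6 the ring nitrogen; C2-C1 breaks, C2-C4 and N6-C1 rise to double bonds, and C4-N6 drops to a single bond. At the transition state the labelled atoms bear about as much charge, signs aside, as at the reactant end of the path. In every 100 steps computed alike whose labelled atoms bear about as much charge, signs aside, at the transition state, acetonitrile in the conductor-like model lowers the barrier in 46, raises it in 18 and leaves it about the same in 36: this step belongs to the 36 with about the same barrier; in SMD acetonitrile raises this step's barrier.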